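`N#C[CH2:1][NH:2][CH:9]=[O:4]`

Four atoms make up the ring in which the bonds change at the saddle point: C1, N2, C9 and O4. In the reactant `N#C[CH2:1][NH:2][CH:9]=[O:4]` the methylene carbon C1, which carries the cyano group, is bonded to N2, and N2 is bonded to the formyl carbon C9, which holds O4 by a double bond. In the product `[H]/[N:2]=[CH:9]/[O:4][CH2:1]C#N` the same methylene carbon is bonded to O4.

Which bonds must change for that? O4-C1 forms and N2-C1 breaks. C9-N2 rises to a double bond, and O4-C9 drops to a single bond. The hydrogen on N2 stays where it is, and so does the cyano group on C1. The methylene group thus passes from nitrogen to oxygen across the formyl carbon.

At which level were the structures found? The saddle point and the minima on both sides of it were optimised at B3LYP-D3(BJ)/def2-SVP in the gas phase. Every other level named below is a single point on those geometries.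

How are the energies counted? Throughout, energies are given in electronic energy at B3LYP-D3(BJ)/def2-SVP in the gas phase, unless something else is named, and a barrier is counted from the minimum at the reactant end of the path.

How high is the saddle point above the reactant, and what does each level make of it? With the geometries held as optimised, the barrier in electronic energy above the minimum at the reactant end of the path in the gas phase, always with the saddle point and the minima on both sides as optimised at B3LYP-D3(BJ)/def2-SVP, comes to 71.2 kcal/mol at B3LYP-D3(BJ)/def2-SVP, 71.9 kcal/mol at B3LYP/def2-SVP and 77.7 kcal/mol at M06-2X/def2-TZVP.

Where does the product lie against the reactant? At the geometry's own level the step shows a reaction energy in electronic energy between the minima at the two ends of the path at B3LYP-D3(BJ)/def2-SVP in the gas phase that comes to 19.6 kcal/mol. With the dispersion term left out, the calculation finds a reaction energy in electronic energy between the minima at the two ends of the path at B3LYP/def2-SVP//B3LYP-D3(BJ)/def2-SVP in the gas phase that comes to 19.7 kcal/mol. The third level yields a reaction energy in electronic energy between the minima at the two ends of the path at M06-2X/def2-TZVP//B3LYP-D3(BJ)/def2-SVP in the gas phase that comes to 15.9 kcal/mol.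

What does the dispersion term do to the barrier? Here, at B3LYP-D3(BJ)/def2-SVP, in electronic energy, the D3(BJ) dispersion term moves the barrier, counted from the minimum at the reactant end of the path, by 0.7 kcal/mol, which counts as about the same.

And what is the shift for the third level against the geometry's own? For this saddle point, in electronic energy in the gas phase, the change from B3LYP-D3(BJ)/def2-SVP to M06-2X/def2-TZVP//B3LYP-D3(BJ)/def2-SVP raises the barrier, counted from the minimum at the reactant end of the path, by 6.5 kcal/mol.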